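Start with what sits on the reacting carbons in `O=[C:5]=[CH2:1].COC[C:8]#[CH:9]>>COC[C:8]1=[CH:9][CH2:1][C:5]1=O`. In the ketene, C1 is a bare methylene end and C5 carries the oxygen. In the alkyne, C9 is the terminal carbon with its one hydrogen, and C8 carries the methoxymethyl group. The step drawn here, read from left to right, is a [2+2] cycloaddition of a ketene with an alkyne to a cyclobutenone.

Two bonds form, C1-C9 and C5-C8. C1-C5 drops to a single bond, and C8-C9 is a triple bond on the left and a double bond on the right. The product has a ring of four carbons, with the carbonyl on C5 and the methoxymethyl group on C8 right beside it.

How high is the saddle point on the way to that ring? And when a paper quotes a barrier for this step, how far does the number differ from one level to another?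

The saddle point and the minima on both sides were optimised at B3LYP-D3(BJ)/def2-SVP, and every other level here is a single point on those geometries. What follows is electronic energy at B3LYP-D3(BJ)/def2-SVP in the gas phase wherever nothing else is named, with each barrier counted from the separated molecules. For the saddle point itself, the calculation gives a 23.4 kcal/mol barrier in electronic energy above the separated molecules at B3LYP-D3(BJ)/def2-SVP in the gas phase. A first single point puts the same structure at a 21.2 kcal/mol barrier in electronic energy above the separated molecules at B3LYP-D3(BJ)/6-31G(d)//B3LYP-D3(BJ)/def2-SVP in the gas phase. Next comes a 27.8 kcal/mol barrier in electronic energy above the separated molecules at M06-2X/6-31G(d)//B3LYP-D3(BJ)/def2-SVP in the gas phase. Another single point yields a 28.6 kcal/mol barrier in electronic energy above the separated molecules at ωB97X-D/6-311+G(d,p)//B3LYP-D3(BJ)/def2-SVP in the gas phase. The one after it brings a 29.7 kcal/mol barrier in electronic energy above the separated molecules at ωB97X-D/def2-TZVP//B3LYP-D3(BJ)/def2-SVP in the gas phase. The last of the series has a 30.1 kcal/mol barrier in electronic energy above the separated molecules at ωB97M-V/def2-TZVP//B3LYP-D3(BJ)/def2-SVP in the gas phase.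

Now the other end of the path: what does the ring product lie at, against the two starting molecules? The optimised structures have a reaction energy of -42.4 kcal/mol in electronic energy between the separate, relaxed molecules of the two sides at B3LYP-D3(BJ)/def2-SVP in the gas phase. The first single point brings a reaction energy of -44.6 kcal/mol in electronic energy between the separate, relaxed molecules of the two sides at B3LYP-D3(BJ)/6-31G(d)//B3LYP-D3(BJ)/def2-SVP in the gas phase. Next stands a reaction energy of -44.1 kcal/mol in electronic energy between the separate, relaxed molecules of the two sides at M06-2X/6-31G(d)//B3LYP-D3(BJ)/def2-SVP in the gas phase. Then comes a reaction energy of -41.7 kcal/mol in electronic energy between the separate, relaxed molecules of the two sides at ωB97X-D/6-311+G(d,p)//B3LYP-D3(BJ)/def2-SVP in the gas phase. After that the calculation has a reaction energy of -40.9 kcal/mol in electronic energy between the separate, relaxed molecules of the two sides at ωB97X-D/def2-TZVP//B3LYP-D3(BJ)/def2-SVP in the gas phase. The series closes with a reaction energy of -39.3 kcal/mol in electronic energy between the separate, relaxed molecules of the two sides at ωB97M-V/def2-TZVP//B3LYP-D3(BJ)/def2-SVP in the gas phase.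

Back to the saddle point, with each single point set against the level of the geometry, in the same sequence. In electronic energy in the gas phase, the change from B3LYP-D3(BJ)/def2-SVP to B3LYP-D3(BJ)/6-31G(d)//B3LYP-D3(BJ)/def2-SVP lowers the barrier, counted from the separated molecules, by 2.1 kcal/mol. Taking the second single point, in electronic energy in the gas phase, the change from B3LYP-D3(BJ)/def2-SVP to M06-2X/6-31G(d)//B3LYP-D3(BJ)/def2-SVP raises the barrier, counted from the separated molecules, by 4.4 kcal/mol. For the third, in electronic energy in the gas phase, the change from B3LYP-D3(BJ)/def2-SVP to ωB97X-D/6-311+G(d,p)//B3LYP-D3(BJ)/def2-SVP raises the barrier, counted from the separated molecules, by 5.2 kcal/mol. For the fourth, in electronic energy in the gas phase, the change from B3LYP-D3(BJ)/def2-SVP to ωB97X-D/def2-TZVP//B3LYP-D3(BJ)/def2-SVP raises the barrier, counted from the separated molecules, by 6.3 kcal/mol. And for the fifth, in electronic energy in the gas phase, the change from B3LYP-D3(BJ)/def2-SVP to ωB97M-V/def2-TZVP//B3LYP-D3(BJ)/def2-SVP raises the barrier, counted from the separated molecules, by 6.8 kcal/mol.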